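The bonds to make and break carry their atom labels in this reaction: `c1cncc([C:1](COC/[CH:5]=[CH:9]/[CH:2]=[CH2:6])=[CH2:7])c1>>c1cncc([C@:1]23COC[C@H:5]2[CH:9]=[CH:2][CH2:6][CH2:7]3)c1`. The step drawn here, read from left to right, is an intramolecular Diels-Alder reaction.

Two bonds have to be made, C6-C7 and C1-C5, and no bond is lost altogether. The reactant is one open chain carrying a pyridine ring. Its four-carbon diene runs C5, C9, C2, C6, with double bonds at C5-C9 and C2-C6 and a single bond at C2-C9. C6 is a bare methylene end with two hydrogens. C2 and C9 each bear one hydrogen. C5 bears one hydrogen and a methylene of the tether, drawn trans to C2 across the C5-C9 double bond. The other reacting double bond is C1-C7. C7 is a second methylene end. C1 bears no hydrogen: it carries the pyridine ring, joined through a ring carbon with one carbon between it and the ring nitrogen, and the other methylene of the tether. That tether is a methylene, an ether oxygen and a methylene, three atoms linking C1 to C5, so the diene and the C1-C7 double bond belong to one molecule. In the step, C5-C9, C2-C6 and C1-C7 each drop to a single bond, and C2-C9 rises to a double bond. The product holds a new six-membered carbocycle of C1, C5, C9, C2, C6 and C7, with its one double bond at C2-C9, fused along C1-C5 to a new five-membered ring of C1, C5, the two tether carbons and the oxygen. C1 is now a quaternary carbon that keeps the pyridine ring, and C5 keeps one hydrogen; each is a stereocentre.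

Counted from the reactant at its lowest located minimum: electronic energies, gas phase, geometries from B3LYP-D3(BJ)/def2-SVP throughout. This step's barrier is 20.0 kcal/mol at B3LYP-D3(BJ)/def2-SVP and 23.0 kcal/mol at B3LYP-D3(BJ)/def2-TZVP: it moves by +3.0 kcal/mol. That move has a median of +2.9 kcal/mol in its class (329 steps computed alike) and runs from +1.6 kcal/mol to +4.2 kcal/mol in eight of ten: this step lies inside that span. The barrier at B3LYP-D3(BJ)/def2-SVP with the class's median added came within 1.3 kcal/mol of the barrier at B3LYP-D3(BJ)/def2-TZVP in eight of ten or more of these steps: allow for as much on a next step of the class. For this step too the sum came within the allowance: 22.9 kcal/mol, 0.1 kcal/mol from its barrier at B3LYP-D3(BJ)/def2-TZVP.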